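`O=[C:1]1[O:6][C@H:4]2[CH:3]=[CH:5][C@:10]1(Cl)[C:8](c1cccs1)=[CH:11]2`

One position changes in this series: the group on C8. Four groups are tried there: 2-thienyl, 4-nitrophenyl, 4-methoxyphenyl and tert-butyl. The 2-thienyl member serves as the drawn example: `O=[C:1]1[O:6][C@H:4]2[CH:3]=[CH:5][C@:10]1(Cl)[C:8](c1cccs1)=[CH:11]2>>O=[C:1]=[O:6].Cl[c:10]1[cH:5][cH:3][cH:4][cH:11][c:8]1-c1cccs1`.

What do the four members share? Each reactant is a bicycle with two bridgehead carbons, C4 and C10, joined by three bridges: O6 with C1, C3 with C5, and C11 with C8. C1 carries a carbonyl oxygen, and C10 carries the chlorine. Two bonds break, C10-C1 and C4-O6. C1 and O6 leave as carbon dioxide. The carbons C10, C5, C3, C4, C11 and C8 remain as a benzene ring, with chlorine on C10 and the varied group on C8.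

What differs, and where does it sit? C8 is double-bonded to C11 and single-bonded to C10. The group on C8 therefore stands one atom away from C10, a bridgehead that loses a bond, and two atoms away from C4, the other bridgehead. Three members carry a ring on C8. In the 2-thienyl member it is a five-membered ring with sulfur, attached at the carbon beside sulfur. In the 4-nitrophenyl member, `O=[C:1]1[O:6][C@H:4]2[CH:3]=[CH:5][C@:10]1(Cl)[C:8](c1ccc([N+](=O)[O-])cc1)=[CH:11]2`, and the 4-methoxyphenyl member, `COc1ccc([C:8]2=[CH:11][C@@H:4]3[CH:3]=[CH:5][C@@:10]2(Cl)[C:1](=O)[O:6]3)cc1`, it is a six-membered carbon ring with the nitro or methoxy group at the para position. The tert-butyl member, `CC(C)(C)[C:8]1=[CH:11][C@H:4]2[CH:3]=[CH:5][C@:10]1(Cl)[C:1](=O)[O:6]2`, stands apart as drawn: a carbon bearing three methyl groups is bonded to C8.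

How high is the barrier for each? Energies are given in electronic energy at ωB97M-V/def2-TZVP//B3LYP-D3(BJ)/def2-SVP in the gas phase, unless something else is named, and a barrier is counted from the reactant at its lowest located minimum. In rising order of the barrier in electronic energy above the reactant at its lowest located minimum at ωB97M-V/def2-TZVP//B3LYP-D3(BJ)/def2-SVP in the gas phase: the 4-methoxyphenyl member, 17.5 kcal/mol, and the 4-nitrophenyl member, 17.7 kcal/mol, and the 2-thienyl member, 18.1 kcal/mol, and the tert-butyl member, 18.3 kcal/mol, about the same. The four barriers span a range of 0.8 kcal/mol between the lowest and the highest value of the barrier in electronic energy above the reactant at its lowest located minimum at ωB97M-V/def2-TZVP//B3LYP-D3(BJ)/def2-SVP in the gas phase in the series.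

Does another quantity change from member to member? The reaction energy is the one to ask about now, with the same two bonds lost in every case. In rising order of the reaction energy in electronic energy between the separate, relaxed molecules of the two sides at ωB97M-V/def2-TZVP//B3LYP-D3(BJ)/def2-SVP in the gas phase: the 4-nitrophenyl member, -48.2 kcal/mol, and the 2-thienyl member, -47.5 kcal/mol, and the 4-methoxyphenyl member, -47.3 kcal/mol, about the same; the tert-butyl member, -45.1 kcal/mol.

Now the saddle point itself. Bond orders are Wiberg bond orders in the IAO basis and charges are IAO charges, at B3LYP-D3(BJ)/def2-SVP. How far along the path does it lie? The transition state is early in all four members.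

What are the two breaking bonds like there? The optimised structures have lengths of 1.78 Å for C10-C1 and 1.90 Å for C4-O6 at the transition state of the 2-thienyl member and lengths of 1.80 Å for C10-C1 and 1.88 Å for C4-O6 at the transition state of the 4-nitrophenyl member. The two remaining saddle points have lengths of 1.77 Å for C10-C1 and 1.90 Å for C4-O6 at the transition state of the 4-methoxyphenyl member and lengths of 1.81 Å for C10-C1 and 1.89 Å for C4-O6 at the transition state of the tert-butyl member.

Which of the two bonds has come further in each member? At the transition state of the 2-thienyl member, C4-O6 is further along than C10-C1, and C4-O6 is further along than C10-C1 at the transition state of the 4-nitrophenyl member. In the same way, at the transition state of the 4-methoxyphenyl member, C10-C1 is less advanced than C4-O6, and at the transition state of the tert-butyl member, C4-O6 is further along than C10-C1.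

What charge does O6 carry as it departs with C1? The calculation places a charge of -0.39 e on O6 at the transition state of the 2-thienyl member and a charge of -0.38 e on O6 at the transition state of the 4-nitrophenyl member. The other two members have a charge of -0.39 e on O6 at the transition state of the 4-methoxyphenyl member and a charge of -0.39 e on O6 at the transition state of the tert-butyl member.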